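What sits on and next to the reacting atoms in `C[C:1](=[CH2:9])[CH:3]=[O:5].C1C[CH:6]=[CH:8]1>>C[C:1]1=[CH:3][O:5][C@@H:6]2CC[C@@H:8]2[CH2:9]1`? Take the left-hand molecule: C1 carries a methyl group and is joined by a double bond to the methylene end C9 and by a single bond to C3, the aldehyde carbon, which bears one hydrogen and a double bond to O5. The right-hand molecule, `[CH:6]1=[CH:8]CC1`, is a four-membered ring: C6 and C8 each bear one hydrogen, share its double bond, and each stand next to a ring methylene group. As drawn, from left to right, this step is a hetero-Diels-Alder reaction of a heterodiene with an alkene. Which bonds change? Two bonds form, C9-C8 and O5-C6. C9-C1, C3-O5 and C8-C6 each drop to a single bond, and C1-C3 rises to a double bond. What is new in `C[C:1]1=[CH:3][O:5][C@@H:6]2CC[C@@H:8]2[CH2:9]1`? A six-membered ring holding O5, fused along C8-C6 to the four-membered ring; C6 now bears O5, and C8 bears C9. One level throughout, B3LYP-D3(BJ)/def2-SVP, gas phase, geometries and harmonic frequencies included; in this class two molecules meet at the saddle point; each barrier is taken from the separated molecules. A barrier with zero-point energy is the electronic barrier plus the change in the energy that vibrations retain at absolute zero. The electronic barrier of this step, 17.3 kcal/mol, becomes 18.9 kcal/mol with zero-point energy: the correction amounts to +1.6 kcal/mol. 153 steps counted for the class: a median correction of +1.7 kcal/mol, four in five between +1.4 kcal/mol and +2.0 kcal/mol; this step's correction lies inside that range. For a further step of the class: its electronic barrier plus 1.7 kcal/mol, margin 0.3 kcal/mol: enough in at least four of five counted steps. Here: 17.3 kcal/mol plus 1.7 kcal/mol makes 19.0 kcal/mol, against 18.9 kcal/mol computed: 0.1 kcal/mol apart, inside the margin.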